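Student: This one molecule rearranges as drawn; what changes in it, what correction does its barrier carry, and what margin do I keep on a further step of its kind?

Tutor: Begin with the drawing, `C=[C:1](N[CH:7]=[O:8])[C:6](C)=O>>C=[C:1]1N[CH:7]1[O:8][C:6](C)=O`: C1 carries a methylene end, the acetyl carbon C6 and a nitrogen, and that nitrogen also holds the formyl carbon C7, whose double bond runs to O8. C6 bears a methyl group and its own carbonyl oxygen. The class of this step gathers steps that start from one molecule, drawn from two public data sets and recomputed at one level, in each of which, as here, a carbon-carbon bond forms, a carbon-oxygen bond forms, a carbon-carbon bond breaks and a carbon-oxygen double bond becomes a single bond. The sorting looks at the changing bonds and at which of them share an atom, at nothing beyond in the molecule; the members hold up to 10 non-hydrogen atoms.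

Take the acetyl carbon as the place to begin. C6-C1 breaks and C6-O8 forms, which places the acetyl group on the formyl oxygen. C1-C7 forms between two carbons that the nitrogen already joins. C7-O8 drops to a single bond. At the saddle point the reacting atoms C1, C7, O8 and C6 form a ring of four atoms. In the product, C1, the nitrogen and C7 make up a new three-membered ring, with the methylene end on C1, and C7 now bears a hydrogen and an acetoxy group through O8.

In this class one molecule passes through the saddle point; its barriers here are measured from the minimum at the reactant end of the path, at B3LYP-D3(BJ)/def2-SVP, gas phase, on that level's own geometries and harmonic frequencies. The zero-point energy is the vibrational energy left at absolute zero; the saddle point's share less the starting point's is added to the electronic barrier. This step has an electronic barrier of 92.2 kcal/mol; with zero-point energy it stands at 89.9 kcal/mol: a correction of -2.3 kcal/mol. Among 118 steps of this class the correction runs from -3.8 kcal/mol to -1.5 kcal/mol in four cases of five, with -2.3 kcal/mol as its median; the step told here lies inside that range. To estimate a further step of this class, take 2.3 kcal/mol off its electronic barrier and expect to be within 1.5 kcal/mol, as for at least four in five counted steps. On this step the rule predicts 89.9 kcal/mol, the calculation finds 89.9 kcal/mol, 0.0 kcal/mol away, inside the margin.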